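`C[C:7](C)([CH:4](C(F)(F)F)C(F)(F)F)[N+:8](C)(C)[O-:9]`

Two trifluoromethyl groups and the hydrogen H4 sit on C4, and two methyl groups sit on the neighbouring C7, in the step `C[C:7](C)([CH:4](C(F)(F)F)C(F)(F)F)[N+:8](C)(C)[O-:9]>>C[C:7](C)=[C:4](C(F)(F)F)C(F)(F)F.C[N:8](C)[OH:9]`. The step drawn here, read from left to right, is a Cope elimination.

What kind of molecule is the reactant? It is the amine oxide `C[C:7](C)([CH:4](C(F)(F)F)C(F)(F)F)[N+:8](C)(C)[O-:9]`, one neutral molecule with two formal charges in it: plus on N8 and minus on O9. N8 has four bonds, to C7, to O9 and to two methyl groups. C7 has four carbon or nitrogen neighbours and bears no hydrogen, and H4 is the one hydrogen on C4.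

How do the two ends of the change relate as drawn? O9 and H4 are not bonded in the reactant. They stand at the two ends of a chain of five atoms, which runs O9, N8, C7, C4, H4.

Which bonds change? H4-O9 forms. H4-C4 breaks, and C7-N8 breaks. Between the two carbons that are left, C4-C7 rises to a double bond.

What comes out? Two neutral molecules leave the step. One is the alkene `C[C:7](C)=[C:4](C(F)(F)F)C(F)(F)F`, whose new double bond joins C4 and C7; C4 now bears no hydrogen and C7 no nitrogen. The other is `C[N:8](C)[OH:9]`, where the former H4 now sits on O9, and neither N8 nor O9 carries a formal charge.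

On geometries from B3LYP-D3(BJ)/def2-SVP throughout: electronic energies in the gas phase, with barriers from the reactant at its lowest located minimum. From M06-2X/def2-TZVP to ωB97M-V/def2-TZVP this step's barrier goes from 13.7 kcal/mol to 12.8 kcal/mol: by -0.9 kcal/mol. In its class, 81 steps computed alike, the same change comes to -0.7 kcal/mol in the median and to between -1.0 kcal/mol and 0.0 kcal/mol in eight of ten: this step lies inside that span. For a next step computed alike, put the ωB97M-V/def2-TZVP barrier at the M06-2X/def2-TZVP barrier plus the class's median, allowance 0.7 kcal/mol: eight of ten or more of the counted steps lay inside. If nothing is added, this step's barrier at M06-2X/def2-TZVP is 0.9 kcal/mol off the one at ωB97M-V/def2-TZVP; the class's median added gives a sum of 13.0 kcal/mol, 0.2 kcal/mol away: within the allowance. This step does not belong to the 81 steps counted.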